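Our first glance goes to the board: `O[O:9][CH2:2][C@@H:7](O)[CH3:5]>>O[O:9][C@@H:7](O)[CH2:2][CH3:5]`. The forecaster pictured one swap across two neighbouring carbons in which C5 and O9 would pass each other. Let us read the drawing slowly before we go on. On the left, C2 is a methylene carbon carrying the hydroperoxy group through O9. Its neighbour C7 carries the hydroxyl group, one hydrogen and the methyl carbon C5. On the right, C7 carries the hydroxyl group and the hydroperoxy group, and C5 sits on C2 at the end of an ethyl chain. So C7-C5 breaks and C2-O9 breaks, while C2-C5 forms and C7-O9 forms. No hydrogen moves, no fragment leaves, and C2 and C7 stay joined to each other.

Now let us follow the reasoning from these structures. The forecaster reasoned that both migrating groups would bridge the two carbons at the transition state. It reasoned that two sigma bonds breaking while two others form in one motion should be expensive. The forecaster thought the two groups would have to pass over the same carbon-carbon axis. The methyl group was thought to be a poor migrating group with no lone pair or pi system to help a bridged position. The forecaster concluded that the exchange should be costly on both counts. The forecaster judged that so synchronous an exchange should put the transition state in a central position between the two ends. It expected the partial bonds of the migrating groups to be stretched to similar extents. The forecaster reasoned that oxygen would bridge more comfortably than methyl, so C2-O9 should be a bit shorter than C2-C5 at the transition state.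

Let us go to the calculation and stand at the saddle point, which has a single imaginary frequency of 935i cm-1. The reacting atoms C2, C5, C7 and O9 form a ring of four atoms at the transition state. We begin with the new carbon-carbon contact, where the optimised structure has C2-C5 at 2.05 Å at the transition state. The forecast of 2.05 Å for C2-C5 came out exactly right, which counts as a hit. Staying on the same carbon, we put C2-O9 at 1.41 Å at the reactant end of the path on the board, and next to it C2-O9 at 2.00 Å at the transition state. The forecast of 1.95 Å for C2-O9 came out 0.05 Å too short, which counts as a hit. Over at C7 we write down C7-C5 at 1.52 Å at the reactant end of the path and C7-C5 at 2.21 Å at the transition state. The incoming oxygen there has C7-O9 at 2.31 Å, with C7-O9 at 1.43 Å at the product end of the path as its destination.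

What is moving as the molecule crosses the saddle? C2-C5 makes up 39% of the stretching of the four forming and breaking bonds in the imaginary mode, and C2-O9 makes up 38% of the stretching of the four forming and breaking bonds in the imaginary mode. For the remaining two, C7-C5 makes up 14% of the stretching of the four forming and breaking bonds in the imaginary mode, and C7-O9 makes up 8% of the stretching of the four forming and breaking bonds in the imaginary mode.

Distances give us one view, and electrons give us another. By bond order is meant the Wiberg bond order in the IAO basis, by charge the IAO charge, at B3LYP-D3(BJ)/def2-SVP. Let us look at the migrating oxygen, where we set O9 with a charge of -0.22 e at the reactant end of the path beside O9 with a charge of -0.48 e at the transition state. Its new carbon partner goes on the board as C7 with a charge of 0.09 e at the reactant end of the path and C7 with a charge of 0.25 e at the transition state. Now for the bonds themselves. The bond order of C7-C5 at the transition state, 0.30, and that of C2-O9, 0.30, are about the same. The bond order of C7-O9 at the transition state, 0.17, is smaller than that of C2-C5, 0.43. How far has each one come? C7-C5 has made 71% of its change in bond order at the transition state, and C2-O9 has made 71% of its change in bond order. On the forming side, C2-C5 has made 42% of its change in bond order, and C7-O9 has made 16% of its change in bond order. The board also carries a synchronicity of 0.72 at the transition state. Taken together, the partial bonds are less evenly stretched, and the exchange less synchronous, than the forecaster expected. The four forming and breaking bonds have made 50% of their change in bond order on average at the transition state. The blind forecast that the transition state would be central holds: the saddle point is central.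

We turn at last to the energy, and here we need our terms on the board. What follows is electronic energy at ωB97M-V/def2-TZVP on geometries from B3LYP-D3(BJ)/def2-SVP in the gas phase wherever nothing else is named, with each barrier counted from the minimum at the reactant end of the path. The path runs in one stage. Between its two ends lies a reaction energy of -4.7 kcal/mol in electronic energy between the minima at the two ends of the path at ωB97M-V/def2-TZVP//B3LYP-D3(BJ)/def2-SVP in the gas phase. The climb to the saddle point comes out as a 98.3 kcal/mol barrier in electronic energy above the minimum at the reactant end of the path at ωB97M-V/def2-TZVP//B3LYP-D3(BJ)/def2-SVP in the gas phase. The blind forecast of 55.0 kcal/mol for the barrier in electronic energy above the minimum at the reactant end of the path at ωB97M-V/def2-TZVP//B3LYP-D3(BJ)/def2-SVP in the gas phase came out 43.3 kcal/mol too low.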